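`C[N:3]([SiH3:8])[C:5](c1ccc([N+](=O)[O-])cc1)=[O:4]>>C/[N:3]=[C:5](\c1ccc([N+](=O)[O-])cc1)[O:4][SiH3:8]`

`C[N:3]([SiH3:8])[CH:5]=[O:4]>>C/[N:3]=[CH:5]/[O:4][SiH3:8]`

The two reactions drawn here belong to one class: read from left to right, each is a 1,3-shift of a silyl group from nitrogen to oxygen.

The single change between the two structures is the group on C5: the 4-nitrophenyl member bears a 4-nitrophenyl ring at that carbon, and the hydrogen member bears a hydrogen atom. Each reactant is an amide. Its carbonyl carbon C5 is double-bonded to O4 and single-bonded to N3, and N3 carries a methyl group and a silyl group, whose silicon Si8 holds three hydrogen atoms. In both reactions the new bond Si8-O4 forms and Si8-N3 breaks. In the same step N3-C5 rises to a double bond and C5-O4 drops to a single bond. The varied group sits on the middle atom of the chain that carries the shift, next to the two atoms that exchange Si8, and that middle atom keeps its three neighbours. In the 4-nitrophenyl member the nitro group stands on the ring carbon opposite the one bonded to C5, further off from the reacting atoms. Each product is a silyl imidate, with N3 bearing the methyl group alone and O4 bearing the silyl group.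

The barriers are told in electronic energy, all of them at B3LYP-D3(BJ)/def2-SVP; no structure is optimised anew in the solvent model: the geometries are the gas-phase ones; at 1.0 kcal/mol or less a gap counts as too close to call; for either member a barrier is the height above the reactant at its lowest located minimum. In the gas phase the barrier is 12.6 kcal/mol for the 4-nitrophenyl member and 16.5 kcal/mol for the hydrogen member: the two lie 3.9 kcal/mol apart, and the 4-nitrophenyl member has the lower barrier. In a conductor-like polarizable continuum model of toluene, the 4-nitrophenyl member has a barrier of 12.9 kcal/mol and the hydrogen member one of 16.7 kcal/mol; between the two lies a gap of 3.8 kcal/mol, the 4-nitrophenyl member being the lower. From the gas phase to the conductor-like model of toluene the 4-nitrophenyl member's barrier moves by +0.3 kcal/mol and the hydrogen member's by +0.2 kcal/mol; the hydrogen member's barrier less the 4-nitrophenyl member's makes a gap of +3.9 kcal/mol before the change and of +3.8 kcal/mol after, a move of 0.1 kcal/mol. Among 244 counted pairs that 171 reactions of the class form, by size, the median move is 0.4 kcal/mol for a barrier and 0.1 kcal/mol for a gap, and eight gaps of ten move by 0.3 kcal/mol or less; the order that is called in the gas phase, in 162 pairs, stands in the conductor-like model of toluene in 155, is turned round in none and is too close to call in 7; this pair is among those counted. If a further pair of this class is in question, the gap in the conductor-like model of toluene is estimated as the gap in the gas phase, plus or minus 0.3 kcal/mol in eight cases of ten; against a gap's 0.1 kcal/mol, a barrier's own median move is 0.4 kcal/mol: twice as much or more; what is counted is how the change of medium carries through a pair, not the error of the continuum model. For this pair the gap's move is 0.1 kcal/mol: within the 0.3 kcal/mol of eight in ten; and the order stands: the lower barrier is the 4-nitrophenyl member's in the gas phase and in the conductor-like model of toluene.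

How often such an estimate holds was counted on some computed cases of the class; for further cases it may hold less often.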